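`C/[N+:8]([O-:9])=[CH:2]/c1ccc(Cl)cc1.C1[CH:6]=[CH:4]1>>C[N:8]1[O:9][C@H:4]2C[C@H:6]2[C@H:2]1c1ccc(Cl)cc1`

`C/[CH:2]=[N+:8](/C)[O-:9].C1[CH:6]=[CH:4]1>>C[C@H:2]1[N:8](C)[O:9][C@H:4]2C[C@@H:6]12`

The two reactions shown share their class: either one, taken from left to right as drawn, is a 1,3-dipolar cycloaddition of a nitrone to an alkene.

The single change between the two structures is the group on C2: the 4-chlorophenyl member carries a 4-chlorophenyl group there, the methyl member a methyl group. On the left-hand side of each reaction stand two separate molecules. One is a nitrone, with C2 doubly bonded to N8, a positive formal charge on N8 and a negative formal charge on O9. The other is cyclopropene, whose three-membered ring holds the double bond C6-C4. On the right-hand side stands one molecule, with no formal charges. Two bonds are new there: C2-C6 forms and O9-C4 forms. C2-N8 drops to a single bond, and C6-C4 drops to a single bond. The atoms C2, N8, O9, C4 and C6 make up a five-membered ring on this side, and it shares the C6-C4 edge with the three-membered ring. On both sides of both reactions, the changed group is attached directly to C2, an atom whose bonds change.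

The same structures, those optimised in the gas phase, are used in both media; a reaction energy is, for both members, the difference between the separate, relaxed molecules of the two sides, left-hand side subtracted from right-hand side; which member has the lower, that is the more negative, reaction energy is said only for differences above 1.0 kcal/mol; neither the kind of energy nor the level changes: each number is an electronic reaction energy at B3LYP-D3(BJ)/def2-SVP. Taken in the gas phase, the reaction energy is -49.7 kcal/mol in the 4-chlorophenyl member's case and -53.8 kcal/mol in the methyl member's: the methyl member is lower in reaction energy by 4.1 kcal/mol. The reaction energies in a conductor-like polarizable continuum model of toluene are -47.8 kcal/mol (the 4-chlorophenyl member) and -51.5 kcal/mol (the methyl member); the two differ by 3.7 kcal/mol, with the methyl member the lower. Subtracting the 4-chlorophenyl member's reaction energy from the methyl member's gives the energy of a formal exchange: the methyl member's reaction forwards, the 4-chlorophenyl member's backwards. Putting the conductor-like model of toluene in place of the gas phase shifts the 4-chlorophenyl member's reaction energy by +1.9 kcal/mol and the methyl member's by +2.3 kcal/mol: the difference goes from -4.1 kcal/mol to -3.7 kcal/mol, a change of 0.4 kcal/mol. For this class the count runs over 286 pairs, which draw on 353 reactions: the median sizes are 2.1 kcal/mol for the shift of a reaction energy and 0.4 kcal/mol for the change of a difference; in eight pairs out of ten the change stays at 0.7 kcal/mol or less; a lower member can be named in the gas phase in 195 pairs: in the conductor-like model of toluene the same member is lower in 176, the other in none, and the call is too close in 19; this pair was itself counted. On a further pair from this class, the difference in the conductor-like model of toluene can be put equal to the one in the gas phase, a rule that is off by 0.7 kcal/mol or less eight times out of ten; the ranking is kept in 176 of 195 ranked pairs; single reaction energies are shifted at least twice as much, 2.1 kcal/mol against 0.4 kcal/mol in the median; agreement between the two settings is counted; the accuracy of the continuum model is a separate matter. Carried over unchanged, this pair's difference would be off by 0.4 kcal/mol, within the 0.7 kcal/mol allowed; the ranking is the same both times: the methyl member lies lower in the gas phase and in the conductor-like model of toluene.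

How often such an estimate holds was counted on some computed cases of the class; for further cases it may hold less often.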